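A: In `CC(C)/[C:7]([CH:5]=[CH2:10])=[CH:1]/[CH:4]=[CH:9]\[CH3:8]>>CC(C)[C:7](=[CH:5]/[CH3:10])/[CH:1]=[CH:4]\[CH:9]=[CH2:8]`, the bond H8-C10 forms and the bond H8-C8 breaks. C8 and C10 are the two ends of a chain of seven carbons, and the isopropyl group stands on C7.

B: And the carbons in between, what happens to their bonds as drawn?

A: C8-C9 rises to a double bond, C9-C4 drops to a single bond, and C4-C1 rises to a double bond. Then C1-C7 drops to a single bond, C7-C5 rises to a double bond, and C5-C10 drops to a single bond.

A: As drawn, from left to right, this step is a [1,7]-sigmatropic hydrogen shift.

B: At which level was the geometry found?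

A: The saddle point and the minima on both sides were optimised at B3LYP-D3(BJ)/def2-SVP, and every other level here is a single point on those geometries.

B: Then two questions are open. How high is the barrier at each level, and what sign does the reaction energy carry at each?

A: What follows is electronic energy at B3LYP-D3(BJ)/def2-SVP in the gas phase, with each barrier counted from the reactant at its lowest located minimum, wherever nothing else is named. For the hydrogen on its way from C8 to C10, the barrier in electronic energy above the reactant at its lowest located minimum in the gas phase, always with the saddle point and the minima on both sides as optimised at B3LYP-D3(BJ)/def2-SVP, comes to 22.5 kcal/mol at B3LYP-D3(BJ)/def2-SVP, 26.4 kcal/mol at M06-2X/6-311+G(d,p), 20.9 kcal/mol at PBE0-D3(BJ)/def2-SVP, 28.4 kcal/mol at ωB97M-V/def2-TZVP, 24.5 kcal/mol at ωB97X-D/def2-SVP and 26.5 kcal/mol at ωB97X-D/def2-TZVP.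

B: Now the reaction energies, in the same order of levels. What lies between reactant and product?

A: At the geometry's own level, the calculation arrives at a 1.2 kcal/mol reaction energy at B3LYP-D3(BJ)/def2-SVP in the gas phase, in electronic energy, between the reactant and the product, each at its lowest located minimum. Beside that stands a 1.1 kcal/mol reaction energy at PBE0-D3(BJ)/def2-SVP//B3LYP-D3(BJ)/def2-SVP in the gas phase, in electronic energy, between the reactant and the product, each at its lowest located minimum.

B: And the next pair of levels?

A: One basis set gives a -0.2 kcal/mol reaction energy at ωB97X-D/def2-SVP//B3LYP-D3(BJ)/def2-SVP in the gas phase, in electronic energy, between the reactant and the product, each at its lowest located minimum, and the other gives a -0.3 kcal/mol reaction energy at ωB97X-D/def2-TZVP//B3LYP-D3(BJ)/def2-SVP in the gas phase, in electronic energy, between the reactant and the product, each at its lowest located minimum.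

B: The remaining two?

A: There the isomers are separated by a -0.6 kcal/mol reaction energy at M06-2X/6-311+G(d,p)//B3LYP-D3(BJ)/def2-SVP in the gas phase, in electronic energy, between the reactant and the product, each at its lowest located minimum. The last level brings a -0.6 kcal/mol reaction energy at ωB97M-V/def2-TZVP//B3LYP-D3(BJ)/def2-SVP in the gas phase, in electronic energy, between the reactant and the product, each at its lowest located minimum.

B: Back to the barrier, then. What is the shift against the geometry's own level, taken in that order?

A: Beginning with the next level on our list, from B3LYP-D3(BJ)/def2-SVP to PBE0-D3(BJ)/def2-SVP//B3LYP-D3(BJ)/def2-SVP the barrier, counted from the reactant at its lowest located minimum, falls by 1.6 kcal/mol; both barriers are in electronic energy in the gas phase.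

B: And the pair after it?

A: With the one basis set, from B3LYP-D3(BJ)/def2-SVP to ωB97X-D/def2-SVP//B3LYP-D3(BJ)/def2-SVP the barrier, counted from the reactant at its lowest located minimum, rises by 2.0 kcal/mol; both barriers are in electronic energy in the gas phase. With the other, from B3LYP-D3(BJ)/def2-SVP to ωB97X-D/def2-TZVP//B3LYP-D3(BJ)/def2-SVP the barrier, counted from the reactant at its lowest located minimum, rises by 4.0 kcal/mol; both barriers are in electronic energy in the gas phase.

B: That leaves two.

A: For the one, from B3LYP-D3(BJ)/def2-SVP to M06-2X/6-311+G(d,p)//B3LYP-D3(BJ)/def2-SVP the barrier, counted from the reactant at its lowest located minimum, rises by 3.9 kcal/mol; both barriers are in electronic energy in the gas phase. For the final level, from B3LYP-D3(BJ)/def2-SVP to ωB97M-V/def2-TZVP//B3LYP-D3(BJ)/def2-SVP the barrier, counted from the reactant at its lowest located minimum, rises by 5.9 kcal/mol; both barriers are in electronic energy in the gas phase.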